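In `N[NH:2][CH3:4].N/[CH:5]=[CH:6]/O>>N[N:2]=[CH2:4].N[CH2:5][CH2:6]O`, the bonds to be made are H4-C6 and H2-C5, and the bonds to be broken are C4-H4 and N2-H2. The steps classed with this one are steps that start from two molecules, taken from a public data set and computed anew; they share one pattern of bonds with it: two carbon-hydrogen bonds form, a carbon-hydrogen bond breaks, a hydrogen-nitrogen bond breaks, a carbon-nitrogen single bond becomes a double bond and a carbon-carbon double bond becomes a single bond. In the steps of one class the same bonds change and the same ones share an atom; the members have at most 10 non-hydrogen atoms.

What are the two molecules? One, `[CH3:4][NH:2]N`, is a hydrazine with a methyl group on one nitrogen: N2 bears the methyl carbon C4, the hydrogen H2 and a terminal amino group, and C4 bears H4 and two other hydrogens. The other, `N/[CH:5]=[CH:6]/O`, is an alkene whose double bond joins C5 to C6: C5 bears an amino group and one hydrogen, C6 a hydroxyl group and one hydrogen.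

Which carbon receives which hydrogen? H2, from the nitrogen, ends on C5, the carbon with the amino group. H4, from the methyl carbon, ends on C6, the carbon with the hydroxyl group.

What becomes of the bonds between the heavy atoms? C4-N2 rises to a double bond, and C6-C5 drops to a single bond.

What do the reacting atoms form at the saddle point? N2, H2, C5, C6, H4 and C4 form a ring of six atoms there.

What does each reacting atom bear in the products? In `[CH2:4]=[N:2]N`, N2 bears the amino group and no hydrogen, and C4 is a methylene end. In `N[CH2:5][CH2:6]O`, C5 bears the amino group and two hydrogens, and C6 bears the hydroxyl group and two hydrogens.

In this class two molecules meet at the saddle point; its barriers here are measured from the separated molecules, at B3LYP-D3(BJ)/def2-SVP, on that level's own geometries and harmonic frequencies, each gas ideal at 1 atm, 298.15 K. From electronic to Gibbs free energy a barrier adds three changes: zero-point energy, thermal enthalpy, and entropy times minus the temperature. In electronic energy the barrier is 40.0 kcal/mol, in free energy 48.3 kcal/mol: this step's correction comes to +8.3 kcal/mol. By itself the entropy term is +12.4 kcal/mol: two molecules that moved freely are one unit at the saddle point, and that motion is now vibration. 51 steps counted for the class: a median correction of +8.4 kcal/mol, four in five between +7.5 kcal/mol and +9.2 kcal/mol; this step's correction lies inside that range. An estimate for a further step of the class: its electronic barrier and 8.4 kcal/mol on top, give or take 0.9 kcal/mol; at least four counted steps in five bear that out. 40.0 kcal/mol plus 8.4 kcal/mol makes 48.4 kcal/mol; computed: 48.3 kcal/mol; the gap, 0.1 kcal/mol, lies inside the margin. With the geometries unchanged, a better level, ωB97M-V/def2-TZVP, gives this step an electronic barrier of 50.6 kcal/mol.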